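In the step `[CH:9]#[N+:5][NH-:8].CC[C:6](C)=[CH2:3]>>CC[C@:6]1(C)[CH:9]=[N:5][NH:8][CH2:3]1`, which bonds change, and how high is the barrier?

Start with the bonds. Two new bonds have to be made: C9-C6 and N8-C3. No bond in the drawing breaks outright; instead C9-N5 drops to a double bond and C6-C3 drops to a single bond.

Now read the partners. The three-atom partner `[CH:9]#[N+:5][NH-:8]` is a chain of C9, N5 and N8. C9 carries one hydrogen and is triply bonded to N5. N5 bears a formal positive charge, and N8 carries one hydrogen and a formal negative charge. The two ends of that chain, C9 and N8, are the atoms that take the new bonds, and N5 in the middle takes none. The alkene `CC[C:6](C)=[CH2:3]` has its double bond between C6 and C3. C3 is a methylene end. C6 carries a methyl group and an ethyl group, and no hydrogen.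

Join them as drawn. C9 goes to C6, the carbon with the two alkyl groups, and N8 goes to C3, the methylene end. The product `CC[C@:6]1(C)[CH:9]=[N:5][NH:8][CH2:3]1` is a five-membered ring, and walking round it one meets C6, C9, N5, N8, C3 and then C6 again. C9 keeps its hydrogen and has a double bond to N5. N8 keeps its hydrogen and is bonded to N5 and C3. C6 is a ring carbon with four carbon neighbours, and it is a stereocentre as drawn. The product is drawn with no formal charges. Both new bonds are made in the same step. At the saddle point of that step the reacting atoms form a ring of five atoms: C9, N5, N8, C3 and C6.

That leaves the other part of your question: how high is that saddle point?

Each number in a solvent rests on single points at the gas-phase geometries, in electronic energy at B3LYP-D3(BJ)/def2-SVP, and is set against the gas phase; the barrier is counted from the complex of the two partners; up to 0.5 kcal/mol counts as about the same. For this step the calculation finds a barrier of 13.8 kcal/mol in the gas phase. The conductor-like model raises the barrier by 0.8 kcal/mol in acetonitrile and raises it by 0.4 kcal/mol in toluene: the second counts as about the same as in the gas phase. SMD raises the barrier by 0.3 kcal/mol in acetonitrile and leaves it unchanged to the tenth of a kcal/mol in toluene: both count as about the same as in the gas phase. For each solvent the two continuum models, the conductor-like one and SMD, give barriers within 0.5 kcal/mol of each other. Charges are IAO charges. The labelled atoms are C9, N5 and N8 of the three-atom partner and C6 and C3 of the alkene, and at them C9-C6 and N8-C3 form, C9-N5 drops to a double bond and C6-C3 drops to a single bond. Signs aside, the labelled atoms bear 0.32 e less charge at the transition state than at the reactant end of the path. Take 100 steps computed alike whose labelled atoms bear over 0.10 e less charge, signs aside, at the transition state: acetonitrile in the conductor-like model lowers the barrier in 31 of them, leaves it about the same in 35 and raises it in 34; this step is among the 34 with the higher barrier; in SMD acetonitrile leaves this step's barrier about the same.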